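What can be read off the drawings before anything is calculated? The ketene `CC(C)[CH:6]=[C:9]=O` carries an isopropyl group and one hydrogen on its terminal carbon C6, and C6 is double-bonded to the central carbon C9, which also holds the ketene oxygen. The aldehyde `[O:8]=[CH:2]c1cc(F)cc(F)c1` carries a difluorophenyl group and one hydrogen on C2, and C2 is double-bonded to the oxygen O8. The reaction to be followed is `CC(C)[CH:6]=[C:9]=O.Fc1cc(F)cc([CH:2]=[O:8])c1>>CC(C)[C@@H:6]1[C:9](=O)[O:8][C@H:2]1c1cc(F)cc(F)c1`. Two bonds form, C6-C2 and C9-O8, while C6-C9 and C2-O8 each drop to a single bond. The product is a four-membered lactone with the isopropyl group and the aryl group on neighbouring ring carbons. Both paths make these bonds. What separates them? Those two groups can lie on opposite sides of the ring, in the trans lactone `CC(C)[C@@H]1C(=O)O[C@H]1c1cc(F)cc(F)c1`, or on one side, in the cis lactone `CC(C)[C@H]1C(=O)O[C@H]1c1cc(F)cc(F)c1`.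

Which of the two should have the lower barrier? The drawings alone cannot answer that. The forecaster pictured O8 reaching C9 while C6-C2 would close at a later stage. The forecaster reasoned that an aryl group directed toward the ketene terminus would deliver the cis lactone, and that an aryl group held outward would deliver the trans lactone. The forecaster argued that the electron-poor ring would find an attraction above the nucleophilic end of the ketene. It reasoned that the isopropyl group would come against the aryl group only once the ring was nearly closed. The forecaster expected that the cis lactone path would have the lower barrier, and it guessed a definite gap between the two paths.

Barriers are counted from the separated molecules; unless something else is named they are given in electronic energy, in the gas phase, at ωB97M-V/def2-TZVP//B3LYP-D3(BJ)/def2-SVP. The blind forecast that the cis lactone path would have the lower barrier does not hold: the barrier in electronic energy above the separated molecules at ωB97M-V/def2-TZVP//B3LYP-D3(BJ)/def2-SVP in the gas phase on the trans lactone path, 22.5 kcal/mol, is lower than that on the cis lactone path, 24.0 kcal/mol. As for the size of the gap, the blind forecast of 1.5 kcal/mol for the gap by which the cis lactone path would lie below the other, both barriers taken in electronic energy above the separated molecules at ωB97M-V/def2-TZVP//B3LYP-D3(BJ)/def2-SVP in the gas phase, came out 3.0 kcal/mol too large.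

What exactly separates the two barriers? In the calculation, the barrier in electronic energy above the separated molecules at ωB97M-V/def2-TZVP//B3LYP-D3(BJ)/def2-SVP in the gas phase of the trans lactone path lies 1.5 kcal/mol below that of the cis lactone path. The trans lactone path is favoured over the cis lactone path, of the paths computed. Does that order depend on the method used for the energy? A second method is at hand, the one that produced the geometries. The calculation also finds that the barrier in electronic energy above the separated molecules at B3LYP-D3(BJ)/def2-SVP in the gas phase on the cis lactone path, 18.9 kcal/mol, is higher than that on the trans lactone path, 16.4 kcal/mol. What of the two lactones themselves? Computed for the whole reaction, the reaction energy in electronic energy between the separate, relaxed molecules of the two sides at ωB97M-V/def2-TZVP//B3LYP-D3(BJ)/def2-SVP in the gas phase on the cis lactone path, -32.6 kcal/mol, and that on the trans lactone path, -33.1 kcal/mol, are about the same.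

That leaves the transition states: what has to be known about their structure? Charges are IAO charges and bond orders are Wiberg bond orders in the IAO basis, at B3LYP-D3(BJ)/def2-SVP. Where on the path does each one stand? The transition state is early in both paths. Which quantities can be set aside? The two paths are about the same in the share of its change in bond order that C6-C2 has made and the charge on C9, all at the transition state.

What differs, then? One place to look is C9-O8, which forms on both paths. The calculation finds that the share of its change in bond order that C9-O8 has made at the transition state of the cis lactone path, 45%, is smaller than that at the transition state of the trans lactone path, 53%. On the path to the trans lactone, how do the two new bonds stand against each other? At the transition state of the trans lactone path, C9-O8 is further along than C6-C2.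

A sceptic will also ask where the charge sits, atom by atom. For the aldehyde carbon, the charge on C2 at the transition state of the cis lactone path, 0.22 e, is more positive than that at the transition state of the trans lactone path, 0.19 e. At the ketene terminus the calculation has C6 with a charge of -0.27 e at the transition state of the cis lactone path and C6 with a charge of -0.29 e at the transition state of the trans lactone path. For the aldehyde oxygen, the charge on O8 at the transition state of the cis lactone path, -0.41 e, is more negative than that at the transition state of the trans lactone path, -0.34 e. Does the charge on O8 go along with the barrier in this pair? In this pair the lower barrier in electronic energy above the separated molecules at ωB97M-V/def2-TZVP//B3LYP-D3(BJ)/def2-SVP in the gas phase goes with the less negative charge on O8 at the transition state.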